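`CO[B:6](OC)[CH2:3][C:8](C(F)(F)F)=[O:4]`

Bonds to look at: B6-O4 and B6-C3, the one to make and the other to break, in `CO[B:6](OC)[CH2:3][C:8](C(F)(F)F)=[O:4]>>CO[B:6](OC)[O:4][C:8](C(F)(F)F)=[CH2:3]`. The step drawn here, read from left to right, is a 1,3-shift of boron from carbon to oxygen in an alpha-boryl ketone.

On the left, `CO[B:6]([CH2:3][C:8](=[O:4])C(F)(F)F)OC` has boron B6 bonded to two methoxy oxygens and to C3. C3 is a methylene carbon, and its other heavy-atom neighbour is the carbonyl carbon C8. C8 bears the trifluoromethyl group and is double-bonded to O4. B6, C3, C8 and O4 stand in an open chain in that sequence. On the right, `[CH2:3]=[C:8]([O:4][B:6](OC)OC)C(F)(F)F` has B6 bonded to three oxygens: the two methoxy oxygens and O4. B6-O4 is the new bond, and B6-C3 is gone. The chain now runs C3, C8, O4, B6. C3-C8 rises to a double bond, with C3 as its terminal methylene end. C8-O4 drops to a single bond, and O4 links C8 to B6. C8 in the product carries O4 and the trifluoromethyl group on its double bond. There is one molecule on each side, with the same atoms in both, and the two are isomers.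

The energies are electronic, in the gas phase; each reaction energy is taken between the reactant and the product, each at its lowest located minimum; only the level of the energy changes: the geometries are those of B3LYP-D3(BJ)/def2-SVP. The reaction energy of this step is -19.0 kcal/mol at M06-2X/def2-TZVP, -15.0 kcal/mol at ωB97M-V/def2-TZVP: a shift of +4.0 kcal/mol. Within the class, over 68 counted steps, the shift has a median of +2.8 kcal/mol, eight of ten from +2.5 kcal/mol to +3.6 kcal/mol; this step is among those counted and lies over that span. On a further step of the class, add 2.8 kcal/mol to its reaction energy at M06-2X/def2-TZVP to estimate the one at ωB97M-V/def2-TZVP, allowing 0.8 kcal/mol (how far the span above reaches from its median); the margin is on the shift between the two levels alone, not on how accurate either level is. Worked on this step, -19.0 kcal/mol plus 2.8 kcal/mol makes -16.2 kcal/mol, against -15.0 kcal/mol at ωB97M-V/def2-TZVP; the difference, 1.2 kcal/mol, is outside the margin.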